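`COC(=O)[C@@:7]12[C@@H](Cl)C[C@@H:9]([CH:4]=[CH:8]1)[O:6][C:1]2=O`

Take nothing on trust here, not even the drawing; read it atom by atom. C7 is a quaternary bridgehead: it carries the ester group and is bonded to C1, to C8 and to the ring carbon that bears the chlorine. C9, the other bridgehead, carries O6 and is bonded to C4 and to a methylene group. C1 and O6 form a two-atom bridge between C7 and C9, and C1 also bears a carbonyl oxygen. On the other side, C7 and C9 are joined through the double bond C8-C4.

As drawn, the step is `COC(=O)[C@@:7]12[C@@H](Cl)C[C@@H:9]([CH:4]=[CH:8]1)[O:6][C:1]2=O>>COC(=O)[C:7]1=[CH:8][CH:4]=[CH:9]C[C@@H]1Cl.O=[C:1]=[O:6]`.

The step drawn here, read from left to right, is a retro-Diels-Alder loss of carbon dioxide from the bicyclic adduct of a 2-pyrone and an alkene.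

Two bonds break, C7-C1 and C9-O6, and C1 and O6 depart as carbon dioxide. C7-C8 rises to a double bond, C4-C9 rises to a double bond, C1-O6 rises to a double bond and C8-C4 drops to a single bond.

From the structures one would expect the two bonds to break out of step. The forecaster reasoned that stretching C7-C1 would develop allylic character at C7 and that the ester group would delocalize it further. C9-O6 should have no comparable push, so the forecaster expected it to let go only once C1 was well separated. The forecaster expected the path to run in one stage through a single concerted saddle. It judged that the transition state should lie roughly midway between reactant and product. The forecaster reasoned that the conjugation gained in the diene would be only partial, and it expected the ester group to lower the barrier a little.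

Now to the path, and to what the calculation can show. The setting, unless another is named: electronic energy, B3LYP-D3(BJ)/def2-SVP, the gas phase, with a barrier measured from the minimum at the reactant end of the path. By bond order is meant the Wiberg bond order in the IAO basis.

Where do C7-C1 and C9-O6 stand near the start of the stretch? 4% into the stretch of the path in which the bonds change, the electronic energy at B3LYP-D3(BJ)/def2-SVP in the gas phase stands at 6.7 kcal/mol above the minimum at the reactant end of the path; C7-C1 is 1.58 Å long (bond order 0.86), C9-O6 is 1.63 Å long (0.80).

Which bond gives way sooner, C7-C1 or C9-O6? The blind forecast that C7-C1 would change before C9-O6 along the path does not hold: along the path C7-C1 lags behind C9-O6. C9-O6 has made half of its change by 39% of the stretch of the path in which the bonds change; C7-C1 has made half of its change by 56% of that stretch.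

Where does the transition state lie? The transition state is reached at 50% of that stretch. C9-O6 is further along than C7-C1 at the transition state. The blind forecast that the transition state would be central holds: judged by how far the bond changes have come at the transition state, 54% on average (under 40% early, over 60% late), the transition state is central; the per cent of the stretch says where it lies on the way, which is another measure.

How many stages does the path pass through? The blind forecast that the path would run in one stage holds: the path has a single stage.

How high is the saddle? The calculation gives a 34.9 kcal/mol barrier above the minimum at the reactant end of the path, in electronic energy at ωB97M-V/def2-TZVP//B3LYP-D3(BJ)/def2-SVP in the gas phase. Beside it stands a 27.9 kcal/mol barrier above the minimum at the reactant end of the path, in electronic energy at B3LYP-D3(BJ)/def2-SVP in the gas phase. The blind forecast of 33.0 kcal/mol for the barrier in electronic energy above the minimum at the reactant end of the path at B3LYP-D3(BJ)/def2-SVP in the gas phase proved 5.1 kcal/mol too high.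

What is left of C7-C1 and C9-O6 on the far side of the saddle? 95% into the stretch of the path in which the bonds change, the electronic energy at B3LYP-D3(BJ)/def2-SVP in the gas phase stands at 7.3 kcal/mol above the minimum at the reactant end of the path; C7-C1 is 2.37 Å long (bond order 0.09), C9-O6 is 2.44 Å long (0.03). From the point at 95% of that stretch the energy has 23.9 kcal/mol yet to fall to the minimum at the product end of the path. The step comes to a reaction energy of -16.6 kcal/mol between the minima at the two ends of the path, in electronic energy at B3LYP-D3(BJ)/def2-SVP in the gas phase.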